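Trust only what is drawn, and start there: `COC(=O)[c:7]1c(=O)o[cH:3][cH:9][cH:2]1.COC(=O)O[CH:6]=[CH2:5]>>COC(=O)O[C@@H:6]1[C@@:7]2(C(=O)OC)C(=O)O[C@H:3]([CH:9]=[CH:2]2)[CH2:5]1`. The left-hand partner holds a six-membered ring of five carbons and one oxygen. C7 carries the methyl ester group and stands next to the lactone carbonyl carbon, which is joined to the ring oxygen. C3 is the other neighbour of that oxygen and carries a hydrogen. Between C7 and C3 lie C2 and C9, each with a hydrogen. In the alkene, C6 carries the oxygen of the methyl carbonate group, and C5 is a methylene end.

As drawn, from left to right, this step is a Diels-Alder reaction of a 2-pyrone with an alkene.

Now count off what the drawing demands. C7-C6 forms and C3-C5 forms, which makes two new bonds. C6-C5 drops to a single bond, C7-C2 drops to a single bond, C9-C3 drops to a single bond, and C2-C9 rises to a double bond. Nothing breaks as drawn: the lactone carbonyl and the ring oxygen are still there on the right, where C6 and C5 bridge C7 and C3. That much the structures settle. They are silent on heights and on the timing of the new bonds, and neither can be taken on trust.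

The numbers need a convention, stated once: barriers are counted from the complex of the two partners; unless something else is named they are given in electronic energy, in the gas phase, at B3LYP-D3(BJ)/def2-SVP. Bond orders are Wiberg bond orders in the IAO basis.

Where does the transition state lie? The transition state lies at 40% of the stretch of the path in which the bonds change. How far apart do C7 and C6 stand at that point, and C3 and C5? At 40% of the stretch of the path in which the bonds change the electronic energy at B3LYP-D3(BJ)/def2-SVP in the gas phase is 22.1 kcal/mol above the complex of the two partners, with C7-C6 at 2.52 Å (bond order 0.24), C3-C5 at 1.96 Å (0.52). How high is the barrier? The calculation finds a barrier in electronic energy above the complex of the two partners at B3LYP-D3(BJ)/def2-SVP in the gas phase that comes to 22.1 kcal/mol. Beside it stands a barrier in electronic energy above the complex of the two partners at ωB97M-V/def2-TZVP//B3LYP-D3(BJ)/def2-SVP in the gas phase that comes to 24.8 kcal/mol.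

How far have the bond changes come at the transition state? Judged by how far the bond changes have come, the transition state is early. Along the path the bonds change in one stage. Do C7-C6 and C3-C5 change together, or does one wait for the other? Along the path C7-C6 lags behind C3-C5. And at what place does each of them pass the middle of its change? C3-C5 reaches half of its change at 39% of the stretch of the path in which the bonds change, and C7-C6 reaches half of its change at 61% of that stretch.

What do C7-C6 and C3-C5 look like at the last point worth checking? At 97% of the stretch of the path in which the bonds change the electronic energy at B3LYP-D3(BJ)/def2-SVP in the gas phase is 3.9 kcal/mol below the complex of the two partners, with C7-C6 at 1.79 Å (bond order 0.82), C3-C5 at 1.55 Å (0.97). At 97% of that stretch the path is not yet at its end: the energy there lies 9.9 kcal/mol above the minimum at the product end of the path. The step comes out with a reaction energy of -13.8 kcal/mol in electronic energy between the minima at the two ends of the path at B3LYP-D3(BJ)/def2-SVP in the gas phase. With the geometries unchanged, a better level, ωB97M-V/def2-TZVP, gives this step a reaction energy of -22.1 kcal/mol.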